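`COC(=O)[C:6]1=[C:2](C)[CH2:8][S:5](=O)(=O)[CH2:1]1>>COC(=O)[C:6]([C:2](C)=[CH2:8])=[CH2:1].O=[S:5]=O`

`CC(=O)OC[C:6]1=[C:2](C)[CH2:8][S:5](=O)(=O)[CH2:1]1>>CC(=O)OC[C:6]([C:2](C)=[CH2:8])=[CH2:1].O=[S:5]=O`

The two reactions drawn here belong to one class: read from left to right, each is a cheletropic loss of sulfur dioxide from a 3-sulfolene to a diene.

The one change between the two structures is the group on C6: the methoxycarbonyl member carries a methyl ester there, bound through its carbonyl carbon, and the acetoxymethyl member carries a methylene carbon that bears an acetate through oxygen. Everything else is drawn alike. Each reactant is a five-membered ring of C1, S5, C8, C2 and C6, with two oxygens on the sulfur S5, a double bond between C2 and C6, and a methyl group on C2. C1 and C8 are the ring methylenes, each bonded to S5. In both reactions C8-S5 and C1-S5 break. C8-C2 rises to a double bond, C6-C1 rises to a double bond, and C2-C6 drops to a single bond. The changed group sits on an atom that keeps all its neighbours: C6 holds neither breaking bond, and it stands next to C1, which loses its bond to S5. The products are an open-chain diene with methylene ends C1 and C8, the methyl group on C2 and the changed group on C6, and one molecule of sulfur dioxide.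

The numbers compared are electronic energies in the gas phase; both levels are asked on one set of geometries, optimised at B3LYP-D3(BJ)/def2-SVP; a gap is called only where it is larger than 1.0 kcal/mol; either member's barrier starts from the reactant at its lowest located minimum. At B3LYP/def2-SVP the calculation gives 22.4 kcal/mol for the methoxycarbonyl member and 19.1 kcal/mol for the acetoxymethyl member: the acetoxymethyl member has the lower one, by 3.3 kcal/mol. The barriers at B3LYP-D3(BJ)/def2-SVP are 22.4 kcal/mol for the methoxycarbonyl member and 18.7 kcal/mol for the acetoxymethyl member, a gap of 3.7 kcal/mol with the acetoxymethyl member as the lower. The barriers move by 0.0 kcal/mol for the methoxycarbonyl member and by -0.4 kcal/mol for the acetoxymethyl member between B3LYP/def2-SVP and B3LYP-D3(BJ)/def2-SVP; taken as the acetoxymethyl member's barrier less the methoxycarbonyl member's, the gap is -3.3 kcal/mol at B3LYP/def2-SVP and -3.7 kcal/mol at B3LYP-D3(BJ)/def2-SVP, a move of 0.4 kcal/mol. With 397 pairs of 293 reactions of this class counted, a single barrier moves by a median of 0.7 kcal/mol, the gap of a pair by a median of 0.5 kcal/mol, signs left aside; eight of ten gaps keep within 1.1 kcal/mol; among the 246 pairs with a called gap at B3LYP/def2-SVP the order is the same at B3LYP-D3(BJ)/def2-SVP for 192, the other way round for none and too close to call for 54; the count holds this pair too. When a further pair of the class is taken up, carry the gap over from B3LYP/def2-SVP to B3LYP-D3(BJ)/def2-SVP unchanged and allow 1.1 kcal/mol, which covers eight cases of ten; a barrier by itself moves by 0.7 kcal/mol in the median, more than a gap (0.5 kcal/mol) but less than twice as far; how true either level is lies outside these numbers. With 0.4 kcal/mol, the move of this pair's gap lies within the 1.1 kcal/mol that eight of ten keep; and the order stands: the lower barrier is the acetoxymethyl member's at B3LYP/def2-SVP and at B3LYP-D3(BJ)/def2-SVP.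

How often such an estimate holds was counted on some computed cases of the class; for further cases it may hold less often.

B3LYP-D3(BJ)/def2-SVP puts the barriers too low: on the same geometries ωB97M-V/def2-TZVP gives 36.1 kcal/mol for the methoxycarbonyl member and 32.6 kcal/mol for the acetoxymethyl member.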